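Start with what sits on and next to the reacting atoms in this reaction: `C[C@H:3]1[CH:2]=[C:7](c2ccccc2)[CH2:9][N:6]=[N:5]1>>C/[CH:3]=[CH:2]/[C:7](c1ccccc1)=[CH2:9].[N:6]#[N:5]`. As drawn, from left to right, this step is a retro-Diels-Alder loss of dinitrogen from a 3,6-dihydropyridazine to a diene.

What do you see on the left-hand ring? Count round it and you meet six atoms: C3, C2, C7, C9, N6 and N5. C3 is a stereocentre: it bears a methyl group and a hydrogen, and it is bonded to N5. C9 is a methylene carbon bonded to N6. Between these two carbons stands the C2-C7 double bond, with a hydrogen on C2 and a phenyl group on C7. The methyl group therefore sits directly on a carbon that loses its bond to nitrogen, while the phenyl group sits next to the other such carbon, C9. And the two nitrogens? They carry no substituent: N5 and N6 are joined by a double bond, and each has one ring carbon as its other neighbour.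

Which bonds must change? C3-N5 breaks, and C9-N6 breaks. These are the only two links between the nitrogen pair and the carbon chain, so the ring opens into two molecules. N6-N5 rises to a triple bond, and that pair leaves as dinitrogen. In the carbon chain, C3-C2 rises to a double bond, C7-C9 rises to a double bond, and C2-C7 drops to a single bond. What do the reacting carbons now bear? C3 holds its methyl group and hydrogen on a double bond drawn trans, C7 holds the phenyl group, and C9 is a methylene end. The bonds inside the phenyl ring are the same on both sides of the arrow.

Geometries from B3LYP-D3(BJ)/def2-SVP; on them electronic energies in the gas phase, barriers from the reactant at its lowest located minimum. At M06-2X/def2-TZVP this step's barrier is 11.3 kcal/mol, at ωB97M-V/def2-TZVP 12.5 kcal/mol: a move by +1.2 kcal/mol. Among the 326 steps of its class computed alike the median move is +1.1 kcal/mol; between +0.9 kcal/mol and +1.5 kcal/mol lie eight of ten: this step lies inside that span. A next step of this class computed alike: its barrier at M06-2X/def2-TZVP plus the class's median, give or take 0.4 kcal/mol, is what to expect at ωB97M-V/def2-TZVP: it held in eight of ten or more of these steps. This step's own sum, 12.4 kcal/mol, misses its barrier at ωB97M-V/def2-TZVP by 0.1 kcal/mol: within the allowance.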